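`[cH:4]1[cH:9][n:1][n:3][cH:10][n:8]1.C/[CH:5]=[CH:7]/[N+](=O)[O-]>>C[C@@H:5]1[C@H:9]2[CH:4]=[N:8][C@H:10]([N:3]=[N:1]2)[C@H:7]1[N+](=O)[O-]`

`[cH:4]1[cH:9][n:1][n:3][cH:10][n:8]1.C/[CH:5]=[CH:7]/CO>>C[C@@H:5]1[C@H:9]2[CH:4]=[N:8][C@H:10]([N:3]=[N:1]2)[C@H:7]1CO`

As drawn, from left to right, either reaction is a Diels-Alder reaction of an azine with an alkene or allene.

Same in both: the nitro member and the hydroxymethyl member start from one azine, a six-membered triazine ring running C4, C9, N1, N3, C10, N8, and each brings an alkene with a methyl group on C5 and the C5-C7 double bond drawn trans. The ring carbons C9 and C10 are the ends that react. Two bonds form, C9-C5 and C10-C7, and none breaks as drawn. The rest is bookkeeping: C5-C7 drops to a single bond, N1-N3 and C4-N8 each rise to a double bond, and C4-C9, C9-N1, N3-C10 and C10-N8 each drop to a single bond.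

The one change sits on C7, an atom that gains a bond. The nitro member carries a nitro group there, attached through its nitrogen, which bears a formal plus charge, with a formal minus charge on one oxygen. The hydroxymethyl member carries a hydroxymethyl group there, attached through its methylene carbon. Each product is a bicycle with C9 and C10 as bridgeheads, joined by a bridge of N1 and N3, a bridge of C4 and N8, and a bridge of C5 and C7, the last still holding the methyl group and the changed group.

The numbers compared are electronic energies in the gas phase; two barriers that lie 1.0 kcal/mol or less apart count as too close to call; either member's barrier starts from the separated molecules; the energies at both levels rest on the geometries optimised at B3LYP-D3(BJ)/def2-SVP.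

At B3LYP-D3(BJ)/def2-SVP, the nitro member has a barrier of 17.2 kcal/mol and the hydroxymethyl member one of 13.2 kcal/mol; between the two lies a gap of 4.0 kcal/mol, the hydroxymethyl member being the lower.

At ωB97M-V/def2-TZVP the barrier is 20.8 kcal/mol for the nitro member and 17.7 kcal/mol for the hydroxymethyl member; between the two lies a gap of 3.1 kcal/mol, the hydroxymethyl member being the lower.

The barriers move by +3.6 kcal/mol for the nitro member and by +4.5 kcal/mol for the hydroxymethyl member between B3LYP-D3(BJ)/def2-SVP and ωB97M-V/def2-TZVP; the gap between the two, counted as the hydroxymethyl member's barrier less the nitro member's, changes from -4.0 kcal/mol to -3.1 kcal/mol, by 0.9 kcal/mol.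

Taking the counted pairs of the class together, 406 pairs of 314 reactions, a gap moves by 0.6 kcal/mol in the median where a barrier moves by 4.0 kcal/mol (sizes alone), and by 1.5 kcal/mol or less in eight pairs of ten; among the 254 pairs with a called gap at B3LYP-D3(BJ)/def2-SVP the order is the same at ωB97M-V/def2-TZVP for 202, the other way round for 7 and too close to call for 45; this pair is one of those counted.

For a further pair of this class, what the gap is at B3LYP-D3(BJ)/def2-SVP serves as the estimate at ωB97M-V/def2-TZVP, and 1.5 kcal/mol is what eight of ten keep within; a barrier by itself moves by 4.0 kcal/mol in the median, at least twice as far as a gap (0.6 kcal/mol); these numbers leave aside how near either level comes to the truth.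

Here the gap moves by 0.9 kcal/mol and so lies within the 1.5 kcal/mol that eight of ten keep; the order of the two holds, with the hydroxymethyl member the lower at B3LYP-D3(BJ)/def2-SVP as at ωB97M-V/def2-TZVP.

How often such an estimate holds was counted on some computed cases of the class; for further cases it may hold less often.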